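In the step `[H]/N=[C:7](/[C:4](C)=O)[C:1](C)=[CH2:5]>>C[C:4](=O)[CH2:5][C:1](C)=[C:7]=N`, the imine carbon C7 carries two carbon substituents beside its double bond to nitrogen: an acetyl group, attached through its carbonyl carbon C4, and an isopropenyl group, attached through C1. Steps of two public data sets, computed anew, with the same pattern of forming, breaking and order-changing bonds between the same elements make up its class. The reactant `[H]/N=[C:7](\[C:1](=[CH2:5])C)[C:4](C)=O` is an open-chain molecule that holds a ketone and an imine, and the imine nitrogen bears one hydrogen. C4 bears a methyl group and the carbonyl oxygen beside its bond to C7. C1 bears a methyl group and is joined by a double bond to the terminal methylene carbon C5, which carries two hydrogens. The atoms C7, C1 and C5 make up a three-carbon chain, with the carbonyl carbon C4 attached at the C7 end. C4 and C5 are not bonded to each other in the reactant: C4 is attached to the chain at C7, and C5 is its far end. In this step the acetyl group migrates from C7 to C5. C4-C5 forms and C7-C4 breaks. C1-C5 drops to a single bond, and C7-C1 rises to a double bond. The carbon-oxygen double bond and both methyl groups stand outside the list of changing bonds. At the saddle point the reacting atoms C4, C5, C1 and C7 form a ring of four atoms. The product `C[C:4](=O)[CH2:5][C:1](C)=[C:7]=N` is a ketone with a new bond from C4 to C5, which is now a methylene group linking the acetyl carbon to C1. C7 now bears no acetyl group and has double bonds to both C1 and nitrogen, a cumulated unit. Electronic energies in the gas phase, barriers from the minimum at the reactant end of the path; both levels on geometries from B3LYP-D3(BJ)/def2-SVP. This step's barrier is 72.2 kcal/mol at B3LYP/def2-SVP and 71.2 kcal/mol at B3LYP-D3(BJ)/def2-SVP: it moves by -1.0 kcal/mol. Eight of ten of the 808 steps of its class computed alike show a move between -1.4 kcal/mol and +0.4 kcal/mol, with a median of -0.4 kcal/mol: this step lies inside that span. A small median move, -0.4 kcal/mol: what counts on a next step of this class computed alike is the allowance, 1.0 kcal/mol around the barrier at B3LYP/def2-SVP with the median added: it held in eight of ten or more of these steps. For this step the sum is 71.8 kcal/mol and the barrier at B3LYP-D3(BJ)/def2-SVP 71.2 kcal/mol: 0.6 kcal/mol apart, within the allowance; with nothing added the two barriers lie 1.0 kcal/mol apart; this step is one of the 808 steps counted.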